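The drawing `C/[N:1]=[N+:6](\C)[N-:5]C(=O)C(F)(F)F.N#CC[C:3]#[CH:2]>>C[N:1]1[N:6](C)[N:5](C(=O)C(F)(F)F)[C:3](CC#N)=[CH:2]1` puts a methyl group on each of N1 and N6, a trifluoroacetyl group on N5, one hydrogen on C2 and a cyanomethyl group on C3. As drawn, from left to right, this step is a 1,3-dipolar cycloaddition of an azimine to an alkyne.

The azimine is an open chain of three nitrogen atoms, N1, N6 and N5, and N1 is joined to N6 by a double bond. N6 bears the formal positive charge and N5 the formal negative charge. The acyl group on N5 consists of a carbonyl carbon attached to a trifluoromethyl group. The alkyne is an unbranched chain of four carbons and one nitrogen. C2 stands at one end of the triple bond C2-C3, and C3 is bonded to a methylene group, which carries the cyano group.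

The product is a single molecule with no formal charges, built around a five-membered ring whose atoms, in sequence, are N1, N6, N5, C3 and C2. Two bonds form. The new bond N1-C2 joins the methyl-bearing end of the nitrogen chain to the alkyne carbon that holds the hydrogen. The new bond N5-C3 joins the acylated end of that chain to the alkyne carbon that holds the cyanomethyl group. No bond is gone from the drawing. N1-N6 drops to a single bond, and C2-C3 is a double bond in the ring.

By reaction energy is meant the difference between the separate, relaxed molecules of the two sides; the geometries come from B3LYP-D3(BJ)/def2-SVP and stay the same at both levels; all energies are electronic energies in the gas phase. At B3LYP/def2-SVP this step's reaction energy is -59.6 kcal/mol; at B3LYP-D3(BJ)/def2-SVP it is -68.2 kcal/mol; the shift is -8.6 kcal/mol. In this class, with 413 steps counted, shifts run from -9.8 kcal/mol to -6.8 kcal/mol in eight cases of ten, with a median of -8.1 kcal/mol; this step, one of those counted, lies inside that span. Given a further step of the class, the estimate of the reaction energy at B3LYP-D3(BJ)/def2-SVP is the value at B3LYP/def2-SVP less 8.1 kcal/mol; the margin is 1.7 kcal/mol, that span's farthest reach from its median; such a margin covers the move from one level to the other and says nothing of the error left at the second. Worked on this step, -59.6 kcal/mol less 8.1 kcal/mol makes -67.7 kcal/mol; the value computed at B3LYP-D3(BJ)/def2-SVP is -68.2 kcal/mol, a gap of 0.5 kcal/mol, inside the margin. With the geometries unchanged, a better level, ωB97M-V/def2-TZVP, gives this step a reaction energy of -64.8 kcal/mol.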